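`C[C:9](=O)[N:4](C)/[C:1](C)=[N:8]/c1ccoc1`

How high is the barrier of the step below, and from which starting point and at which level is that number counted? In the reactant the acetyl carbon C9 sits on N4, which also carries a methyl group. N4 is joined to C1, which bears a second methyl group and a double bond to N8, and N8 carries a furan ring. The step is drawn as `C[C:9](=O)[N:4](C)/[C:1](C)=[N:8]/c1ccoc1>>C[C:9](=O)[N:8](c1ccoc1)/[C:1](C)=[N:4]/C`. The step drawn here, read from left to right, is a 1,3-shift of an acyl group between the two nitrogens of an amidine. C9-N8 forms and C9-N4 breaks, N4-C1 rises to a double bond, and C1-N8 drops to a single bond. In the product C9 sits on N8 next to the furan ring, and N4, with its methyl group, carries the double bond to C1.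

The forecaster pictured a cyclic transition state through N4, C1, N8 and C9, with the lone pair of N8 attacking C9. It reasoned that the ring would force a poor angle of approach at the carbonyl, which would push the barrier up. Against that, the strongly nucleophilic imine nitrogen and an acceptable leaving nitrogen should hold the barrier down. The forecaster expected the lone pair of N4 to be shared strongly with the carbonyl in the reactant, with the furyl ring conjugated to the double bond at N8. In the product the furyl ring would compete with the carbonyl for the lone pair of N8. The forecaster concluded that the product should be the less stable isomer.

Any number for the barrier needs its convention stated. What follows is electronic energy at ωB97M-V/def2-TZVP on geometries from B3LYP-D3(BJ)/def2-SVP in the gas phase wherever nothing else is named, with each barrier counted from the reactant at its lowest located minimum. For the saddle point of this step the calculation finds a barrier in electronic energy above the reactant at its lowest located minimum at ωB97M-V/def2-TZVP//B3LYP-D3(BJ)/def2-SVP in the gas phase that comes to 31.8 kcal/mol. The blind forecast of 30.0 kcal/mol for the barrier in electronic energy above the reactant at its lowest located minimum at ωB97M-V/def2-TZVP//B3LYP-D3(BJ)/def2-SVP in the gas phase lies 1.8 kcal/mol under the calculated value and counts as a hit.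

The reactant end of the path is a starting point of its own, and from it the same saddle point has a barrier in electronic energy above the minimum at the reactant end of the path at ωB97M-V/def2-TZVP//B3LYP-D3(BJ)/def2-SVP in the gas phase that comes to 30.4 kcal/mol.

On the level of theory, on the geometries optimised at B3LYP-D3(BJ)/def2-SVP, the saddle point's and those of the minima on both sides, the barrier in electronic energy above the reactant at its lowest located minimum in the gas phase comes to 30.9 kcal/mol at B3LYP-D3(BJ)/def2-SVP, 31.7 kcal/mol at B3LYP/6-31G(d), 29.1 kcal/mol at PBE0-D3(BJ)/def2-SVP, 29.0 kcal/mol at PBE0-D3(BJ)/def2-TZVP and 31.8 kcal/mol at ωB97M-V/def2-TZVP. Each of these can also be held against the level that supplied the geometries. Set against B3LYP-D3(BJ)/def2-SVP, B3LYP/6-31G(d)//B3LYP-D3(BJ)/def2-SVP moves the barrier, counted from the reactant at its lowest located minimum, by 0.8 kcal/mol, which counts as about the same, both in electronic energy in the gas phase. Next, set against B3LYP-D3(BJ)/def2-SVP, PBE0-D3(BJ)/def2-SVP//B3LYP-D3(BJ)/def2-SVP lowers the barrier, counted from the reactant at its lowest located minimum, by 1.8 kcal/mol, both in electronic energy in the gas phase. Finally, set against B3LYP-D3(BJ)/def2-SVP, PBE0-D3(BJ)/def2-TZVP//B3LYP-D3(BJ)/def2-SVP lowers the barrier, counted from the reactant at its lowest located minimum, by 1.9 kcal/mol, both in electronic energy in the gas phase.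

The step ends with a 2.7 kcal/mol reaction energy in electronic energy between the minima at the two ends of the path at ωB97M-V/def2-TZVP//B3LYP-D3(BJ)/def2-SVP in the gas phase. The geometry's own level gives a 4.1 kcal/mol reaction energy in electronic energy between the minima at the two ends of the path at B3LYP-D3(BJ)/def2-SVP in the gas phase. The isomers also show a 4.1 kcal/mol reaction energy in electronic energy between the separate, relaxed molecules of the two sides at ωB97M-V/def2-TZVP//B3LYP-D3(BJ)/def2-SVP in the gas phase. The blind forecast of 2.0 kcal/mol for the reaction energy in electronic energy between the separate, relaxed molecules of the two sides at ωB97M-V/def2-TZVP//B3LYP-D3(BJ)/def2-SVP in the gas phase lies 2.1 kcal/mol under the calculated value.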